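`Cl[C:4]#[N+:5][O-:6].CC[C:7]#[C:3]C`

Let us start with what sits on the board. C4 carries a chlorine, and N5 links it to O6. In the other partner, C7 carries an ethyl group and C3 carries a methyl group, and a triple bond joins these two carbons. We write the step as `Cl[C:4]#[N+:5][O-:6].CC[C:7]#[C:3]C>>CC[c:7]1[c:4](Cl)[n:5][o:6][c:3]1C`. The step drawn here, read from left to right, is a 1,3-dipolar cycloaddition of a nitrile oxide to an alkyne. Reading across, we see that two bonds form, C4-C7 and O6-C3. The product ring has five atoms: C4, N5, O6, C3 and C7.

What would we expect from the drawing alone? The forecaster reasoned that the chlorine would lower the frontier orbital levels of the dipole a little. It reasoned that the alkyne would bring no strong electronic bias. The forecaster expected a barrier somewhat above that of a terminal alkyne because both alkyne carbons carry substituents. It also thought the alkyl groups would add a distortion cost. For the overall change, the forecaster reasoned that two new bonds in place of pi bonds would make the reaction strongly exothermic. It expected the aromatic product ring to add to that gain.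

Now we need a common scale for our energies. Unless something else is named, an energy here is an electronic energy at ωB97M-V/def2-TZVP on geometries from B3LYP-D3(BJ)/def2-SVP in the gas phase and a barrier is counted from the separated molecules. The calculation arrives at a barrier that comes to 11.5 kcal/mol in electronic energy above the separated molecules at ωB97M-V/def2-TZVP//B3LYP-D3(BJ)/def2-SVP in the gas phase. The blind forecast of 13.0 kcal/mol for the barrier in electronic energy above the separated molecules at ωB97M-V/def2-TZVP//B3LYP-D3(BJ)/def2-SVP in the gas phase was 1.5 kcal/mol too high, which counts as a hit.

Let us keep this one saddle point and change the kind of energy. The zero-point correction brings us to a barrier that comes to 12.3 kcal/mol in electronic energy with zero-point energy above the separated molecules at ωB97M-V/def2-TZVP//B3LYP-D3(BJ)/def2-SVP in the gas phase. Enthalpy gives a barrier that comes to 11.4 kcal/mol in enthalpy above the separated molecules at ωB97M-V/def2-TZVP//B3LYP-D3(BJ)/def2-SVP in the gas phase. The next kind on the board is free energy, with a barrier that comes to 26.5 kcal/mol in free energy (harmonic, 1 atm) above the separated molecules at ωB97M-V/def2-TZVP//B3LYP-D3(BJ)/def2-SVP in the gas phase.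

The treatment of low modes after Grimme gives each vibration an entropy between that of a harmonic oscillator and that of a free rotor, closer to the rotor the softer the vibration, while zero-point energy and enthalpy stay harmonic. With that treatment we write down a barrier that comes to 25.0 kcal/mol in free energy (low modes after Grimme, 1 atm) above the separated molecules at ωB97M-V/def2-TZVP//B3LYP-D3(BJ)/def2-SVP in the gas phase. Next we change the standard state, and the harmonic column shows a barrier that comes to 24.7 kcal/mol in free energy (harmonic, 1 M) above the separated molecules at ωB97M-V/def2-TZVP//B3LYP-D3(BJ)/def2-SVP in the gas phase. The Grimme column then shows a barrier that comes to 23.1 kcal/mol in free energy (low modes after Grimme, 1 M) above the separated molecules at ωB97M-V/def2-TZVP//B3LYP-D3(BJ)/def2-SVP in the gas phase.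

Where does the step lead? We find a reaction energy of -95.6 kcal/mol in electronic energy between the separate, relaxed molecules of the two sides at ωB97M-V/def2-TZVP//B3LYP-D3(BJ)/def2-SVP in the gas phase. The blind forecast of -66.0 kcal/mol for the reaction energy in electronic energy between the separate, relaxed molecules of the two sides at ωB97M-V/def2-TZVP//B3LYP-D3(BJ)/def2-SVP in the gas phase was 29.6 kcal/mol too high. The calculation also has a reaction energy of -90.1 kcal/mol in electronic energy between the minima at the two ends of the path at ωB97M-V/def2-TZVP//B3LYP-D3(BJ)/def2-SVP in the gas phase. We close on a reaction energy of -83.8 kcal/mol in electronic energy between the minima at the two ends of the path at B3LYP-D3(BJ)/def2-SVP in the gas phase.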